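Let us label what has to change in `CCC[C@H](/C=C/C=C/C=C/C#CC#CCCC(N)=O)[OH:2].CC(C)[C:5](=O)[n+:9]1ccc(N2CCCC2)cc1.C[C:1](=O)[O-:4]>>CCC[C@H](/C=C/C=C/C=C/C#CC#CCCC(N)=O)[O:2][C:5](=O)C(C)C.C[C:1](=O)[OH:4].c1c[n:9]ccc1N1CCCC1`: O2-C5 and H2-O4 form, C5-N9 and O2-H2 break. The change drawn is an acyl transfer from an acyl pyridinium ion to an alcohol, with a carboxylate taking the proton.

Now we read the neighbours of these atoms off the board. O2 is the hydroxyl oxygen of the substrate. The carbon that bears it carries a propyl chain and a chain with three carbon-carbon double bonds and two triple bonds, ending in a primary amide. C5 is a carbonyl carbon with an isopropyl group on it, and it is also bonded to N9, the ring nitrogen of the isobutyryl pyrrolidinopyridinium. N9 carries the formal positive charge, and the pyrrolidine ring stands on the ring carbon para to N9. O4 is an oxygen of the acetate, bonded to C1, and it carries the formal negative charge. H2 is on O2 in the reactants and on O4 in the products.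

That leaves us with questions for the board. At C5, how much of O2-C5 is present at the transition state, and how much of C5-N9 remains? At H2, does the hydrogen stand nearer to O2 or nearer to O4? And how large is the barrier?

We begin with C5-N9 and O2-H2 in the reactants. The optimised structure shows C5-N9 of length 1.49 Å at the path's start and an O2-H2 distance of 1.01 Å at the path's reactant end.

Now the saddle point. Here the geometry has 2.02 Å for O2-C5 and 1.21 Å for H2-O4 and 1.53 Å for C5-N9 and 1.20 Å for O2-H2 at the saddle point. For comparison, the calculation shows O2-C5 at 1.36 Å in the path's last minimum and an H2-O4 distance of 0.98 Å at the product end.

How far has each bond changed in that one picture? Here the bond orders are Wiberg values, by GFN2-xTB. Around C5 we read an O2-C5 bond order of 0.27 in the transition state and a C5-N9 bond order of 0.83. Around H2 we read an O2-H2 bond order of 0.40 and an H2-O4 bond order of 0.42. O4 is bonded to C1, and for that pair we have a C1-O4 bond order of 1.34.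

Now we turn to the energy, and numbers mean gas-phase electronic energy, measured from the minimum on the reactant side; at the reactant end the molecules lie together as one complex. Coordinates and energies are those of OrbMol v2, a neural network potential. The potential mimics ωB97M-V with def2-TZVPD. Electronic energies were corrected by a small network taught on like steps at the potential's target DFT level. The computation yields a 4.8 kcal/mol barrier. Where does the step end? For the whole step we write down a -20.1 kcal/mol reaction energy, between the path's two minima, the products lying together as one complex. Only one starting arrangement and conformer of the partners was followed. Electronic energies include no zero-point energy, and a hydrogen moves in this step. The path ends with the pyridine off the carbon, and a shallow adduct in between cannot be ruled out at the reference level.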